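We begin with what the forecaster has on the board: the structures, the list of bonds that change, the level, the medium and the questions asked. What it lacks is any number from the calculation. On the board stands `O=[C:8]1[CH2:5][C:1](Cl)=[C:6](Cl)[CH2:2][O:3]1>>O=[C:8]=[O:3].Cl[C:1](=[CH2:5])[C:6](Cl)=[CH2:2]`. As drawn, from left to right, this step is a retro-hetero-Diels-Alder loss of carbon dioxide from a 3,6-dihydro-2-pyranone to a diene.

Let us read the left side slowly. The ring has six atoms: C8, C5, C1, C6, C2 and O3. C8 is the carbonyl carbon and carries a second oxygen outside the ring, O3 is the ring oxygen, and C5 and C2 are the two methylene carbons. C1 and C6 each bear a chlorine, and these two carbons share the ring double bond. On the right side stand two molecules: carbon dioxide, built from C8, O3 and the outer oxygen, and a diene with chlorines on its two inner carbons and methylene ends at C5 and C2. Reading across, two bonds break, C5-C8 and C2-O3. C5-C1 and C6-C2 rise to double bonds, C1-C6 drops to a single bond, and O3-C8 rises to a double bond.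

Three questions lie before the forecaster: how high the barrier is, how long the two breaking bonds are at the saddle point, and where the saddle point sits along the path. The forecaster reasoned that neither end of the step would offer a special driving force. It thought that the diene would be only an ordinary conjugated system. The forecaster concluded that a step with no such payoff should be demanding, and it guessed a barrier from that. Turning to the breaking bonds, the forecaster expected them to stretch unequally. It reasoned that C2-O3 would be the more polarizable bond and that the oxygen lone pairs would assist its cleavage by feeding the nascent carbonyl. It concluded that this bond should be the more advanced of the two. The forecaster pictured the plain carbon-carbon bond C5-C8 lagging somewhat, and it guessed a length for each bond. The forecaster expected both bonds to be stretched well beyond their equilibrium lengths with the new pi system only partly formed, so it judged that the transition state would be central.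

Now we turn to the calculation and take the height of the climb. Unless something else is named, an energy here is an enthalpy at ωB97M-V/def2-TZVP on geometries from B3LYP-D3(BJ)/def2-SVP in the gas phase, and a barrier is counted from the minimum at the reactant end of the path. We write several levels in a column on the board. The barrier in enthalpy above the minimum at the reactant end of the path in the gas phase, always with the saddle point and the minima on both sides as optimised at B3LYP-D3(BJ)/def2-SVP, comes to 39.6 kcal/mol at B3LYP-D3(BJ)/def2-SVP, 45.8 kcal/mol at M06-2X/6-311+G(d,p), 49.0 kcal/mol at M06-2X/6-31G(d), 44.7 kcal/mol at ωB97X-D/def2-TZVP and 45.2 kcal/mol at ωB97M-V/def2-TZVP. The blind forecast of 44.0 kcal/mol for the barrier in enthalpy above the minimum at the reactant end of the path at ωB97M-V/def2-TZVP//B3LYP-D3(BJ)/def2-SVP in the gas phase came out 1.2 kcal/mol too low, which counts as a hit.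

For the balance between the two ends we write down a reaction energy in enthalpy between the minima at the two ends of the path at ωB97M-V/def2-TZVP//B3LYP-D3(BJ)/def2-SVP in the gas phase that comes to -1.7 kcal/mol. The path runs in one stage.

Now we look at the ring itself, and we take the carbon-carbon bond. The path opens with C5-C8 measuring 1.52 Å at the reactant end of the path and goes on to C5-C8 measuring 1.77 Å at the transition state. The forecast of 2.30 Å for C5-C8 came out 0.53 Å too long.

The carbon-oxygen bond is the next one on the board. Here we read C2-O3 measuring 1.42 Å at the reactant end of the path, and then C2-O3 measuring 2.18 Å at the transition state. The forecast of 2.10 Å for C2-O3 came out 0.08 Å too short, which counts as a hit.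

Distances tell us where the atoms are, and we also want to read the bonding. By bond order is meant the Wiberg bond order in the IAO basis, by charge the IAO charge, at B3LYP-D3(BJ)/def2-SVP. The bond order of C5-C8 at the transition state, 0.61, is larger than that of C2-O3, 0.28. Around the four carbons of the coming diene we have a bond order of 1.27 for C5-C1 at the transition state, a bond order of 1.49 for C6-C2 and a bond order of 1.32 for C1-C6. Toward the carbon dioxide end stands a bond order of 1.51 for O3-C8.

We can also look at the two ring atoms that leave as part of carbon dioxide. For the ring oxygen we note O3 with a charge of -0.32 e at the reactant end of the path beside O3 with a charge of -0.43 e at the transition state. The carbonyl carbon has C8 with a charge of 0.52 e at the reactant end of the path and C8 with a charge of 0.53 e at the transition state.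

How far has each breaking bond travelled along its own change? C5-C8 stands at 36% of its change in bond order, and C2-O3 stands at 70% of its change in bond order. On average the two breaking bonds stand at 53% of their change in bond order, and the calculation adds a synchronicity of 0.68 at the transition state. The blind forecast that the transition state would be central holds: the saddle point is central.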